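The drawing already says a good deal. The cyano member runs as `N#C[C:2]1=[CH:1][CH:3]=[CH:5]CC1.O=[N+]([O-])[C:9]#[C:8]C(F)(F)F>>N#C[C@@:2]12CC[C@@H:5]([CH:3]=[CH:1]1)[C:9]([N+](=O)[O-])=[C:8]2C(F)(F)F`. In the six-membered ring of `N#C[C:2]1=[CH:1][CH:3]=[CH:5]CC1`, C2 carries the cyano group and is double-bonded to C1, while C3 is double-bonded to C5. The alkyne `O=[N+]([O-])[C:9]#[C:8]C(F)(F)F` bears a nitro group on C9 and a trifluoromethyl group on C8. The methyl member starts from `C[C:2]1=[CH:1][CH:3]=[CH:5]CC1`, which has a methyl group in that same place on C2, and meets the same alkyne.

Which atoms change their bonds? C2-C8 and C5-C9 form, C1-C3 rises to a double bond, C1-C2 and C3-C5 drop to single bonds, C8-C9 drops from a triple to a double bond, and the reacting atoms make a ring of six atoms at the transition state. The group that varies stands directly on C2, an atom that gains a bond.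

What should that group do to the barrier? From the structures the forecaster expected a reaction in which the diene would supply electrons to the alkyne. A methyl group on C2 should release electrons weakly and should push density toward C5. The forecaster reasoned that this push would lower the barrier. A cyano group should do the opposite and should withdraw electron density from the whole diene. The forecaster reasoned that the cyano group would also lose its conjugation with the ring as C2 became a saturated centre. The forecaster expected the methyl member to have the lower barrier, and it guessed a definite size for the gap.

What follows is electronic energy at ωB97M-V/def2-TZVP on geometries from B3LYP-D3(BJ)/def2-SVP in the gas phase, with each barrier counted from the separated molecules, wherever nothing else is named. The blind forecast that the methyl member would have the lower barrier holds: the barrier in electronic energy above the separated molecules at ωB97M-V/def2-TZVP//B3LYP-D3(BJ)/def2-SVP in the gas phase for the cyano member, 12.1 kcal/mol, is higher than that for the methyl member, 6.8 kcal/mol. The barrier in electronic energy above the separated molecules at ωB97M-V/def2-TZVP//B3LYP-D3(BJ)/def2-SVP in the gas phase of the cyano member lies 5.3 kcal/mol above that of the methyl member. Concerning the size of that difference, the blind forecast of 3.0 kcal/mol for the gap by which the methyl member would lie below the other, both barriers taken in electronic energy above the separated molecules at ωB97M-V/def2-TZVP//B3LYP-D3(BJ)/def2-SVP in the gas phase, came out 2.3 kcal/mol too small.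

What do the two transition states look like? The varied group sits on C2, and the question starts with the bond it gains. C2-C8 at the transition state of the cyano member, 2.49 Å, is shorter than that bond at the transition state of the methyl member, 2.54 Å. And the bond at the other end of the alkyne? C5-C9 at the transition state of the cyano member, 2.25 Å, is shorter than that bond at the transition state of the methyl member, 2.29 Å.

How do the two forming bonds compare inside each member? C5-C9 at the transition state of the cyano member, 2.25 Å, is shorter than C2-C8, 2.49 Å. In the other member, C5-C9 at the transition state of the methyl member, 2.29 Å, is shorter than C2-C8, 2.54 Å.

How far has each member come along its path? Bond orders are Wiberg bond orders in the IAO basis, at B3LYP-D3(BJ)/def2-SVP. The transition state is early in both members. The two members are about the same in the share of its change in bond order that C2-C8 has made and the share of its change in bond order that C5-C9 has made, all at the transition state.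

Where does each path end? The cyano member ends at `N#C[C@]12C=C[C@H](CC1)C([N+](=O)[O-])=C2C(F)(F)F` and the methyl member at `C[C@@]12C=C[C@@H](CC1)C([N+](=O)[O-])=C2C(F)(F)F`. The reaction energy in electronic energy between the separate, relaxed molecules of the two sides at ωB97M-V/def2-TZVP//B3LYP-D3(BJ)/def2-SVP in the gas phase for the cyano member, -66.4 kcal/mol, is higher than that for the methyl member, -72.8 kcal/mol.

One more pair of barriers closes the account. The barrier in electronic energy above the separated molecules at B3LYP-D3(BJ)/def2-SVP in the gas phase for the cyano member, 5.7 kcal/mol, is higher than that for the methyl member, -0.3 kcal/mol.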